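`FC(F)(F)[C:3]([CH2:5][O:9][CH:7]=[CH2:8])=[CH2:2]`

One bond has to be made and one has to be broken: C8-C2 forms, a new carbon-carbon bond between two methylene ends, and O9-C5 breaks, a carbon-oxygen bond of the ether. Four other bonds change their order in the same step: C7-O9 rises to a double bond, C5-C3 rises to a double bond, C8-C7 drops to a single bond, and C3-C2 drops to a single bond. The whole change is drawn in `FC(F)(F)[C:3]([CH2:5][O:9][CH:7]=[CH2:8])=[CH2:2]>>FC(F)(F)[C:3](=[CH2:5])[CH2:2][CH2:8][CH:7]=[O:9]`.

The starting material is the open-chain ether `C=COCC(=C)C(F)(F)F`, with the labels `FC(F)(F)[C:3]([CH2:5][O:9][CH:7]=[CH2:8])=[CH2:2]`. Its oxygen, O9, joins two carbon arms. On one side stands C7, a carbon that carries one hydrogen and a double bond to the terminal methylene C8. On the other side stands the methylene C5, attached to C3. C3 is an alkene carbon: it carries a double bond to the terminal methylene C2 and, as its third substituent, the trifluoromethyl group. That group is the one substituent on the chain; every other position holds hydrogen. Read from end to end, the reacting atoms run C2, C3, C5, O9, C7, C8, with a double bond at each end of the chain. At the transition state these atoms form a ring of six atoms, boat-shaped.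

The product is the aldehyde `C=C(CCC=O)C(F)(F)F`, labelled `FC(F)(F)[C:3](=[CH2:5])[CH2:2][CH2:8][CH:7]=[O:9]`. No atom enters or leaves: reactant and product are isomers. O9 ends as the carbonyl oxygen of the aldehyde group, with C7 as its carbon, and that carbon keeps its one hydrogen. C8 and C2, the two methylene ends of the reactant, stand side by side in the product as the two methylene groups of the chain, between C7 and C3. The trifluoromethyl group stays on C3, which in the product carries the terminal methylene C5.

As drawn, this reaction is a Claisen-type [3,3]-sigmatropic rearrangement of an allyl vinyl or allyl aryl ether, sulfide or amine; a card of that class is counted over 54 such reactions that we have computed ourselves, each with a path that joins its two ends; all of them are computed here along the path that passes through a boat-shaped saddle point, and start from a 5-substituted allyl vinyl ether. A barrier counts from the minimum at the reactant end of the path; all energies are electronic, at ωB97M-V/def2-TZVP//B3LYP-D3(BJ)/def2-SVP in the gas phase. From 33.5 kcal/mol to 37.6 kcal/mol run the middle eight tenths of the card's barriers; the median of all is 35.9 kcal/mol. How far such an estimate carries, the members show: left out in turn and given the median of the others, they are missed by 1.3 kcal/mol on the mean; for 83% of them the estimate lies within two kcal/mol. Left out in its turn, this reaction is given 35.9 kcal/mol. The barrier from the calculation itself is 34.4 kcal/mol. Among the card's barriers this one lies inside the span that holds eight of ten. The estimate missed by 1.5 kcal/mol, too high; that is about as large as the card's mean error of 1.3 kcal/mol. At the saddle point, for C8-C2 eight of ten of the card's reactions have 2.31 Å to 2.43 Å, the card estimates 2.38 Å, and the calculation gives 2.31 Å; for O9-C5 eight of ten of the card's reactions have 1.87 Å to 1.97 Å, the card estimates 1.94 Å, and the calculation gives 1.87 Å. By how far its bonds have changed, this is a central transition state.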